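Let us begin with what the drawing gives us: `Fc1ccc([N:1]=[N+:4]=[N-:2])cc1.O=C1OC(=O)[CH:6]=[CH:9]1>>O=C1OC(=O)[C@H:6]2[N:2]=[N:4][N:1](c3ccc(F)cc3)[C@@H:9]12`. On the azide, N1 carries the aryl ring, N4 is the central nitrogen and N2 the terminal one. On the anhydride `O=C1[CH:9]=[CH:6]C(=O)O1`, C9 and C6 are the two alkene carbons, and each of them sits next to a carbonyl group. Two bonds form, N1-C9 and N2-C6, and C9-C6 and N1-N4 each drop to a single bond. The product has a new ring of five atoms, fused to the anhydride ring.

Now we make our one change. The anhydride stays, and we swap the aryl ring on N1: the 4-fluorophenyl azide `[N-:2]=[N+:4]=[N:1]c1ccc(F)cc1` gives way to the 3-cyanophenyl azide `N#Cc1cccc([N:1]=[N+:4]=[N-:2])c1`. The ring stands on an atom that gains a bond. The fluorine sits para to N1 and the cyano group sits meta to it, both further off on the ring.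

What would we say from the structures alone? The forecaster reasoned that the azide's filled orbital would donate into the anhydride's low empty orbital. It expected the barrier to depend on how high that filled orbital would sit. The meta cyano group should pull on the ring by induction and push that orbital down. The para fluorine should give back part of what it withdraws through its lone pairs, and that should leave the orbital higher than with the cyano group. So the forecaster expected the 4-fluorophenyl member to have the lower barrier, and it guessed a size for the gap.

Before any barrier goes on the board, our convention: unless the sentence names something else, read every energy as electronic energy at ωB97M-V/def2-TZVP on geometries from B3LYP-D3(BJ)/def2-SVP in the gas phase and every barrier as measured from the separated molecules. Take the order of the two members: the blind forecast that the 4-fluorophenyl member would have the lower barrier holds: the barrier in electronic energy above the separated molecules at ωB97M-V/def2-TZVP//B3LYP-D3(BJ)/def2-SVP in the gas phase for the 4-fluorophenyl member, 15.8 kcal/mol, is lower than that for the 3-cyanophenyl member, 17.2 kcal/mol. The blind forecast of 1.5 kcal/mol for the gap by which the 4-fluorophenyl member would lie below the other, both barriers taken in electronic energy above the separated molecules at ωB97M-V/def2-TZVP//B3LYP-D3(BJ)/def2-SVP in the gas phase, came out 0.1 kcal/mol too large, which counts as a hit. Read from one member to the other, the barrier in electronic energy above the separated molecules at ωB97M-V/def2-TZVP//B3LYP-D3(BJ)/def2-SVP in the gas phase of the 3-cyanophenyl member lies 1.4 kcal/mol above that of the 4-fluorophenyl member.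

Now we look at each transition state, with the change on N1 in mind. The bond orders are of Wiberg's kind, in the IAO basis and the charges are IAO charges, at B3LYP-D3(BJ)/def2-SVP. We begin at N1: how far has N1-C9 come, and how far N2-C6, the bond at the other end of the azide? And what charges do N1, N2, C9 and C6 carry? The two members are about the same in the share of its change in bond order that N1-C9 has made, the share of its change in bond order that N2-C6 has made, the charge on N1, the charge on N2, the charge on C9 and the charge on C6, all at the transition state. Inside the 3-cyanophenyl member, at the transition state of the 3-cyanophenyl member, N2-C6 and N1-C9 are about equally far along. As for the position along the path, the transition state is central in both members.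

Where does the step end? The reaction energy in electronic energy between the separate, relaxed molecules of the two sides at ωB97M-V/def2-TZVP//B3LYP-D3(BJ)/def2-SVP in the gas phase for the 4-fluorophenyl member, -24.2 kcal/mol, and that for the 3-cyanophenyl member, -23.8 kcal/mol, are about the same. We close on the barriers taken with the method behind the geometries: the barrier in electronic energy above the separated molecules at B3LYP-D3(BJ)/def2-SVP in the gas phase for the 4-fluorophenyl member, 10.1 kcal/mol, is lower than that for the 3-cyanophenyl member, 11.2 kcal/mol.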